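`C[Si](C)(C)O[C@@H:4]1[CH:3]=[CH:6][S:7]1>>C[Si](C)(C)O/[CH:4]=[CH:3]/[CH:6]=[S:7]`

`Fc1ccc([C@H:4]2[CH:3]=[CH:6][S:7]2)cc1>>Fc1ccc(/[CH:4]=[CH:3]/[CH:6]=[S:7])cc1`

The two reactions drawn here belong to one class: read from left to right, each is a four-electron ring opening of a 2H-thiete.

Same in both the trimethylsiloxy member and the 4-fluorophenyl member: a four-membered ring of S7, C4, C3 and C6, with C3 and C6 joined by the ring's one double bond. S7 is bonded to C6 on one side and to C4 on the other. C4 is the ring's one saturated carbon and carries one hydrogen plus the substituent. The reacting atoms and their numbering are identical across the pair. One bond breaks: S7-C4. No new bond links atoms that were apart. The remaining changes are shifts along the chain: C6-C3 drops to a single bond, C3-C4 rises to a double bond, and S7-C6 rises to a double bond. The one group changed sits on C4, an atom of the bond that breaks. In the trimethylsiloxy member, C4 carries an oxygen, and that oxygen carries a silicon with three methyl groups. In the 4-fluorophenyl member, C4 is bonded directly to a carbon of a benzene ring, with fluorine at the ring position opposite that attachment. Each product is an open chain running from the group through C4, C3 and C6 to S7, a thioaldehyde with its carbon-sulfur double bond at the end away from the group.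

Each structure is the one optimised in the gas phase, with the solvent model added by a single-point calculation; both members' barriers are counted from the reactant at its lowest located minimum; a gap is called only where it is larger than 1.0 kcal/mol; the numbers compared are electronic energies at B3LYP-D3(BJ)/def2-SVP.

In the gas phase, the trimethylsiloxy member has a barrier of 7.0 kcal/mol and the 4-fluorophenyl member one of 14.0 kcal/mol; between the two lies a gap of 7.0 kcal/mol, the trimethylsiloxy member being the lower.

The barriers in a conductor-like polarizable continuum model of acetonitrile are 5.1 kcal/mol for the trimethylsiloxy member and 12.2 kcal/mol for the 4-fluorophenyl member, a gap of 7.1 kcal/mol with the trimethylsiloxy member as the lower.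

Going from the gas phase to the conductor-like model of acetonitrile, the barrier of the trimethylsiloxy member moves by -1.9 kcal/mol, that of the 4-fluorophenyl member by -1.8 kcal/mol; the gap between the two, counted as the 4-fluorophenyl member's barrier less the trimethylsiloxy member's, changes from +7.0 kcal/mol to +7.1 kcal/mol, by 0.1 kcal/mol.

With 114 pairs of 91 reactions of this class counted, the sizes of the moves have these medians: 1.2 kcal/mol for a barrier, 0.4 kcal/mol for a gap; for eight of ten gaps the move is 0.9 kcal/mol or less; among the 72 pairs with a called gap in the gas phase the order is the same in the conductor-like model of acetonitrile for 67, the other way round for none and too close to call for 5; the count takes in this pair too.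

Where a further pair of the class comes in, the gap in the gas phase carries over to the conductor-like model of acetonitrile as it is, within 0.9 kcal/mol in eight cases of ten; against a gap's 0.4 kcal/mol, a barrier's own median move is 1.2 kcal/mol: twice as much or more; these numbers leave aside how near the continuum model comes to the truth.

For this pair the gap's move is 0.1 kcal/mol: within the 0.9 kcal/mol that covers eight cases of ten; the order of the two holds, with the trimethylsiloxy member the lower in the gas phase as in the conductor-like model of acetonitrile.

How often such an estimate holds was counted on some computed cases of the class; for further cases it may hold less often.

With the geometries unchanged, a better level, ωB97M-V/def2-TZVP, gives gas-phase barriers of 12.6 kcal/mol for the trimethylsiloxy member and 21.6 kcal/mol for the 4-fluorophenyl member.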